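Start at the reactant end of the path, where every bond still stands as drawn on the left of this reaction: `CC(=O)[C:7]#[N+:6][N-:2]C.CS(=O)(=O)[C:8](C)=[CH2:5]>>CC(=O)[C:7]1=[N:6][N:2](C)[C@:8](C)(S(C)(=O)=O)[CH2:5]1`. The step drawn here, read from left to right, is a 1,3-dipolar cycloaddition of a nitrile imine to an alkene.

Take the left side atom by atom. In the nitrile imine `CC(=O)[C:7]#[N+:6][N-:2]C`, C7 carries an acetyl group and is joined to N6 by a triple bond. N6 bears the formal positive charge and N2 the formal negative charge, and N2 also carries a methyl group. In the alkene `CS(=O)(=O)[C:8](C)=[CH2:5]`, C8 carries a methyl group and a methylsulfonyl group, and C5 is the methylene end of the double bond. On the right, `CC(=O)[C:7]1=[N:6][N:2](C)[C@:8](C)(S(C)(=O)=O)[CH2:5]1` holds a ring of five atoms: C7, N6, N2, C8 and C5. Two bonds form to make it, C7-C5 and N2-C8. C5-C8 drops to a single bond. C7-N6, triple on the left, is drawn double in the ring. The acetyl group stays on C7, and the methyl and methylsulfonyl groups stay on C8.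

Energies and bond orders enter from here on. Energies are given in electronic energy at B3LYP-D3(BJ)/def2-SVP in the gas phase and a barrier is counted from the complex of the two partners, unless something else is named. By bond order is meant the Wiberg bond order in the IAO basis.

Where on the path does the transition state lie? The transition state comes at 21% of the stretch of the path in which the bonds change. The atoms to watch are the two pairs that the new bonds will join, C7 with C5 and N2 with C8. 21% of the way along the stretch of the path in which the bonds change, the electronic energy at B3LYP-D3(BJ)/def2-SVP in the gas phase lies 3.9 kcal/mol above the complex of the two partners; C7-C5 measures 2.25 Å (bond order 0.25), N2-C8 measures 2.57 Å (0.14). The calculation gives the step a barrier that comes to 3.9 kcal/mol above the complex of the two partners, in electronic energy at B3LYP-D3(BJ)/def2-SVP in the gas phase. Next to it stands a barrier that comes to 5.9 kcal/mol above the complex of the two partners, in electronic energy at ωB97M-V/def2-TZVP//B3LYP-D3(BJ)/def2-SVP in the gas phase.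

How far along their change in bond order do the two forming bonds stand at the transition state? At the transition state the two forming bonds stand, on average, at 18% of their change in bond order; under 40% counts as early and over 60% as late, so it is early; the per cent of the stretch measures something else, the place on the way.

Do C7-C5 and N2-C8 change together or one after the other? Along the path C7-C5 changes before N2-C8. Bond by bond, C7-C5 is half changed at 36% of the stretch of the path in which the bonds change, and N2-C8 is half changed at 58% of that stretch. The path runs in one stage.

Now return to C7-C5 and N2-C8: 99% of the way along the stretch of the path in which the bonds change, the electronic energy at B3LYP-D3(BJ)/def2-SVP in the gas phase lies 43.5 kcal/mol below the complex of the two partners; C7-C5 measures 1.52 Å (bond order 0.98), N2-C8 measures 1.59 Å (0.90). The path goes on beyond the point at 99% of that stretch: the energy there is still 16.9 kcal/mol above the minimum at the product end of the path. The step comes with a reaction energy of -60.4 kcal/mol between the minima at the two ends of the path, in electronic energy at B3LYP-D3(BJ)/def2-SVP in the gas phase.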